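Which bonds change in `N#CC[NH:5][CH3:6]>>N#CC[NH2+:5][CH2-:6]`? This is the first reaction, and two bonds carry it. N5-H6 forms. C6-H6 breaks. The hydrogen H6 leaves the carbon C6 and ends on the nitrogen N5 next to it, and no other atom changes its neighbours.

What is the molecule that does this? The reactant `N#CC[NH:5][CH3:6]` is a secondary amine. N5 bears one hydrogen of its own, a methyl group whose carbon is C6, and a methylene group that carries a cyano group. The chain is open, with no ring in it, and the triple bond of the cyano group is its one multiple bond.

What is there at the end that was not there at the start? In `N#CC[NH2+:5][CH2-:6]` N5 holds two hydrogens, has four bonds and is drawn with a positive formal charge. C6 keeps two hydrogens and is drawn with a negative formal charge. The two charges sit on neighbouring atoms, the molecule as a whole stays neutral, and the cyanomethyl arm is drawn unchanged on both sides.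

Which bonds change in `C=[CH:7][C:8](=O)C/[CH:2]=[CH:4]\N>>C=[CH:7][C@@H:4](N)[C@H:2]1C[C:8]1=O`? This is the second reaction. C8-C2 forms and C4-C7 forms. C8-C7 breaks. C4-C2 drops to a single bond. The vinyl group, attached through C7, leaves the carbonyl carbon C8 and ends on C4, while C8 takes C2 in its place.

What is this molecule? The reactant `C=[CH:7][C:8](=O)C/[CH:2]=[CH:4]\N` is a ketone. Its carbonyl carbon C8 bears the vinyl group through C7 on one side and a methylene group on the other. That methylene group leads to the double bond between C2 and C4, and C4 carries a primary amino group.

What is new in `C=[CH:7][C@@H:4](N)[C@H:2]1C[C:8]1=O`? The product contains a three-membered ring that the reactant lacks. C8, still a carbonyl carbon, C2 and the methylene carbon between them make up that ring. C4 stands outside it and bears the amino group, the vinyl group through C7, a hydrogen and the bond to C2. C2 and C4 are drawn as stereocentres, and no formal charge is drawn anywhere. At the saddle point the reacting atoms C8, C7, C4 and C2 form a ring of four atoms.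

Where are the two reactions alike, read off the drawings? Each turns one open-chain molecule into an isomer, each molecule holds one nitrogen with hydrogen on it, and in each a group moves from one atom to another. Where do they part? In the first reaction the moving group is a single hydrogen that shifts to the adjacent atom, and formal charges appear. In the second reaction it is a vinyl group, carbon-carbon bonds alone change, a ring closes and two stereocentres arise. The first molecule bears a cyano group, the second a carbonyl group and two carbon-carbon double bonds. Among these points of likeness and unlikeness, in the first reaction a hydrogen is among the atoms whose bonds form or break, in the second reaction none is; both start from one molecule and end as one.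

How high is each barrier, and in which kind of energy? All barriers here stand at ωB97M-V/def2-TZVP on geometries from B3LYP-D3(BJ)/def2-SVP in the gas phase; each barrier is counted from the minimum at the reactant end of the path. Temperature 298.15 K; zero-point and thermal terms from the frequencies at B3LYP-D3(BJ)/def2-SVP. For the first reaction, in kcal/mol: 85.1 in electronic energy, 81.2 with zero-point energy, 81.3 as an enthalpy, 81.1 as a free energy (harmonic, 1 atm), 81.1 as a free energy (low modes after Grimme, 1 M). The second reaction's barrier in kcal/mol: electronic energy 85.9; with zero-point energy 83.7; enthalpy 83.0; free energy (harmonic, 1 atm) 85.2; free energy (low modes after Grimme, 1 M) 84.7.

What does zero-point energy do to each barrier? In the calculation, zero-point energy shifts the first reaction's barrier by -3.9 kcal/mol and the second reaction's by -2.2 kcal/mol; 1.7 kcal/mol lies between the two steps, and the lower one is the first reaction's.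

What comes with the step from enthalpy to free energy? By the computed thermal terms, going from enthalpy to free energy (harmonic, 1 atm) moves the second reaction's barrier by +2.2 kcal/mol and the first reaction's by -0.2 kcal/mol: the second reaction's step is the higher by 2.4 kcal/mol.

How do the two zero-point steps stand among other computed reactions of their kinds? Set beside its own kind, the first reaction's zero-point step, -3.9 kcal/mol, lies between the first and the last tenth of the 2,905 computed reactions from one molecule with a hydrogen among the atoms whose bonds form or break: median -3.7 kcal/mol, first and last tenth -5.5 kcal/mol and -2.6 kcal/mol. Likewise, the second reaction's zero-point step, -2.2 kcal/mol, lies between the first and the last tenth of the 4,114 computed reactions from one molecule with no hydrogen among the atoms whose bonds form or break: median -1.8 kcal/mol, first and last tenth -3.3 kcal/mol and -0.8 kcal/mol.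

Does the standard state matter for either barrier? A move of the standard state from 1 atm to 1 M changes neither free-energy barrier: one species goes in and one saddle point comes out in each reaction.

How do the two barriers stand side by side? At the two ends of the sequence, in electronic energy the two barriers lie within 1.0 kcal/mol of each other; in free energy (low modes after Grimme, 1 M) the second reaction's is the higher by 3.6 kcal/mol.

How common is the order of zero-point steps found in this pair? Counted over computed pairs, as in 82 of 100 pairs of this kind, the reaction with a hydrogen among the atoms whose bonds form or break has the lower zero-point step.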